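`[H]\N=C(C)/[CH:7]=[CH:6]/[O+:1]=[C-:9]/C`

Take nothing on trust; start with the ring. Five atoms carry the whole change: C9, O1, C6, C7 and H7. In the reactant `[H]\N=C(C)/[CH:7]=[CH:6]/[O+:1]=[C-:9]/C` four of the five links of that ring are bonds as drawn: C9 to O1, O1 to C6, C6 to C7, and C7 to H7. The gap lies between H7 and C9. O1 is drawn with a positive formal charge and C9 with a negative one. C9 also carries a methyl group, and C7 carries the imine carbon with its own methyl group.

What has to happen to reach the products `C[CH:9]=[O:1]` and `[H]/N=C(/C)[C:7]#[CH:6]`? C9-H7 forms. C7-H7 breaks. C6-O1 breaks, and so the chain falls into two molecules. As drawn, C7-C6 goes from a double bond to a triple bond. The hydrogen is handed from one end of the five-atom ring to the other, and the link across from it breaks.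

That reading of the drawings leaves several things open. Where do the atoms stand at the start of the stretch in which the bonds change, and what is the energy there? Does the hydrogen leave C7 and reach C9 in one motion, or in two? Where on the path is the top, and how high is it? Where do the fragments stand at the end?

Two conventions must be fixed, or the numbers mean nothing. On energies, what follows is electronic energy at B3LYP-D3(BJ)/def2-SVP in the gas phase wherever nothing else is named, with each barrier counted from the minimum at the reactant end of the path. On the electronic measures, charges are IAO charges and bond orders are Wiberg bond orders in the IAO basis.

Now the start of the stretch. The things to look at are the distance from H7 to C9 across the open side of the ring and the state of the two bonds that hold H7 and O1 in place: at 1% of the stretch of the path in which the bonds change the electronic energy at B3LYP-D3(BJ)/def2-SVP in the gas phase is 6.3 kcal/mol above the minimum at the reactant end of the path, with C9-H7 at 2.17 Å (bond order 0.05), C7-H7 at 1.11 Å (0.86), C6-O1 at 1.43 Å (0.94).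

The next thing a sceptic wants to know is the timing of the hydrogen transfer. One hydrogen sits between two carbons, and the drawings are silent on how its two bonds share the motion. In the calculation, along the path C7-H7 and C9-H7 change together.

Where is the top of the path? According to the computed profile, the transition state lies at 57% of the stretch of the path in which the bonds change.

How high is it? The path's own level yields a barrier in electronic energy above the minimum at the reactant end of the path at B3LYP-D3(BJ)/def2-SVP in the gas phase that comes to 23.0 kcal/mol. A single method is a single witness, and a second one, heard on the same geometries, returns a barrier in electronic energy above the minimum at the reactant end of the path at ωB97M-V/def2-TZVP//B3LYP-D3(BJ)/def2-SVP in the gas phase that comes to 26.7 kcal/mol.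

What remains is the product end. There the points to check are whether the former H7 now belongs to C9, how great its distance from C7 has become, and what is left between C6 and O1 as the aldehyde and the alkyne part: at 100% of the stretch of the path in which the bonds change the electronic energy at B3LYP-D3(BJ)/def2-SVP in the gas phase is 7.0 kcal/mol below the minimum at the reactant end of the path, with C9-H7 at 1.12 Å (bond order 0.87), C7-H7 at 2.29 Å (0.03), C6-O1 at 2.19 Å (0.11).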